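`COC(=O)[CH:4]=[N+:2]=[N-:6].c1coc([C:7]#[CH:5])n1`

The ring of atoms in which the bonds change has five members, C4, N2, N6, C7 and C5, and it arises in the reaction `COC(=O)[CH:4]=[N+:2]=[N-:6].c1coc([C:7]#[CH:5])n1>>COC(=O)[C@H:4]1[N:2]=[N:6][C:7](c2ncco2)=[CH:5]1`. One reactant is methyl diazoacetate, whose chain of three atoms runs from C4 through N2 to N6, with a formal positive charge on the central N2 and a formal negative charge on the terminal N6. C4 carries one hydrogen and the methyl ester group, bonded through its carbonyl carbon. The other reactant is a terminal alkyne: C5 carries a hydrogen, and C7 carries an oxazole ring, attached through the ring carbon that stands between its oxygen and its nitrogen. Two bonds form, one at each end of the chain: C4-C5 forms between the ester-bearing carbon and the hydrogen-bearing alkyne carbon, and N6-C7 closes the ring at the oxazole-bearing carbon. C4-N2 drops to a single bond, and C5-C7 drops to a double bond. In the neutral product, the new ring holds its two nitrogen atoms side by side, and C4 is a saturated stereocentre.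

A card (a summary in numbers, counted over reactions of one class) of this reaction's class rests on 48 reactions that we have computed ourselves; each is, as drawn, a 1,3-dipolar cycloaddition of a diazo compound to an alkyne; they all pair a diazo compound with a terminal alkyne; of each the card counts the path that bonds the substituted carbon of the alkyne to the nitrogen end of the dipole. From member to member of the card the group on the diazo carbon and the group on the triple bond change; as drawn they differ in nothing else. Electronic energies throughout, at ωB97M-V/def2-TZVP//B3LYP-D3(BJ)/def2-SVP in the gas phase; barriers are measured from the separated molecules. The card's barriers have a median of 15.1 kcal/mol; eight of ten lie between 11.1 kcal/mol and 18.4 kcal/mol. The card's test on itself: each member is left out in turn and given the median of the others; the mean absolute error is 2.2 kcal/mol, and 44% of the estimates lie within two kcal/mol. The estimate for this reaction is 15.1 kcal/mol: the median of the members beside it. The calculation on this reaction itself puts the barrier at 17.4 kcal/mol. Against the card's middle eight tenths this barrier lies inside the span. By 2.3 kcal/mol the estimate is too low: a miss about as large as the card's mean error, 2.2 kcal/mol. At the saddle point, C4-C5 spans 2.15 Å to 2.25 Å over the card's middle eight tenths, is estimated at 2.21 Å and calculated at 2.15 Å; N6-C7 spans 2.30 Å to 2.54 Å over the card's middle eight tenths, is estimated at 2.39 Å and calculated at 2.37 Å.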